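Start with the two molecules as drawn. `[CH2:1]=[N+:9]=[N-:8]` is a chain of three atoms: C1 carries two hydrogens, N9 in the middle has the formal positive charge, and the terminal N8 has the formal negative charge. In `CC(=O)N[C:6](C)=[CH2:5]` the double bond joins C5 and C6. C5 is a bare methylene end, whereas C6 carries a methyl group and the nitrogen of an acetamido group.

Which ends can meet? Each end of the chain must bond to one alkene carbon, and two bonds form on either path. On the substituted carbon at nitrogen path, C1-C5 forms and N8-C6 forms: `[CH2:1]=[N+:9]=[N-:8].CC(=O)N[C:6](C)=[CH2:5]>>CC(=O)N[C@:6]1(C)[N:8]=[N:9][CH2:1][CH2:5]1`. On the substituted carbon at carbon path, C1-C6 forms and N8-C5 forms: `[CH2:1]=[N+:9]=[N-:8].CC(=O)N[C:6](C)=[CH2:5]>>CC(=O)N[C@@:6]1(C)[CH2:1][N:9]=[N:8][CH2:5]1`. On both paths, C1-N9 drops to a single bond and the alkene bond between C5 and C6 drops to a single bond. Each product is a five-membered ring with a nitrogen-nitrogen double bond, and C6 keeps its methyl and acetamido groups in both.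

What should the structures alone suggest? One would expect the nitrogen lone pair of the acetamido group to push density onto C5. The forecaster reasoned that C5 would be the nucleophilic end and that C6 would be able to carry positive character. It reasoned that C1 of the dipole would have the largest orbital weight and that N8 would be the weaker partner. The strongest interaction should be the one between C1 and C5. Positive character should then build at C6 and spread onto the amide nitrogen. The compact nitrogen end should also suit the substituted C6. The forecaster argued that the substituted carbon at carbon path would reverse each of these factors. The forecaster expected that the substituted carbon at nitrogen path would have the lower barrier. It judged that so reactive a dipole would face no extreme mismatch, and that the gap would still be clear.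

Turning to the barriers: unless something else is named, an energy here is an electronic energy at ωB97M-V/def2-TZVP on geometries from B3LYP-D3(BJ)/def2-SVP in the gas phase, and a barrier is counted from the separated molecules. The blind forecast that the substituted carbon at nitrogen path would have the lower barrier holds: the barrier in electronic energy above the separated molecules at ωB97M-V/def2-TZVP//B3LYP-D3(BJ)/def2-SVP in the gas phase on the substituted carbon at carbon path, 17.9 kcal/mol, is higher than that on the substituted carbon at nitrogen path, 15.8 kcal/mol. As for the size of the difference, the blind forecast of 4.0 kcal/mol for the gap by which the substituted carbon at nitrogen path would lie below the other, both barriers taken in electronic energy above the separated molecules at ωB97M-V/def2-TZVP//B3LYP-D3(BJ)/def2-SVP in the gas phase, came out 1.9 kcal/mol too large, which counts as a hit.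

In the calculation, the barrier in electronic energy above the separated molecules at ωB97M-V/def2-TZVP//B3LYP-D3(BJ)/def2-SVP in the gas phase of the substituted carbon at nitrogen path lies 2.1 kcal/mol below that of the substituted carbon at carbon path. With these two barriers in place, the substituted carbon at nitrogen path is favoured over the substituted carbon at carbon path, of the paths computed. As for the two rings formed, the reaction energy in electronic energy between the separate, relaxed molecules of the two sides at ωB97M-V/def2-TZVP//B3LYP-D3(BJ)/def2-SVP in the gas phase on the substituted carbon at carbon path, -36.1 kcal/mol, is higher than that on the substituted carbon at nitrogen path, -40.8 kcal/mol.

Now the transition states, each with a ring of five reacting atoms. Bond orders are Wiberg bond orders in the IAO basis and charges are IAO charges, at B3LYP-D3(BJ)/def2-SVP. How far have the new bonds come? C1-C5 stands at 37% of its change in bond order at the transition state of the substituted carbon at nitrogen path, and N8-C6 stands at 26% of its change in bond order. On the substituted carbon at carbon path, C1-C6 stands at 37% of its change in bond order at the transition state of the substituted carbon at carbon path, and N8-C5 stands at 32% of its change in bond order. The transition state is early in both paths.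

Where do the two transition states differ in charge? At the carbon end of the chain, the charge on C1 at the transition state of the substituted carbon at carbon path, -0.28 e, and that at the transition state of the substituted carbon at nitrogen path, -0.27 e, are about the same. At the terminal nitrogen, the charge on N8 at the transition state of the substituted carbon at carbon path, -0.10 e, is more positive than that at the transition state of the substituted carbon at nitrogen path, -0.14 e.

Does the charge on N8 at the transition state go along with the barrier?

In this pair the lower barrier in electronic energy above the separated molecules at ωB97M-V/def2-TZVP//B3LYP-D3(BJ)/def2-SVP in the gas phase goes with the more negative charge on N8 at the transition state.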